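`O=[C:8]1[CH2:9][C@@:5](C2CCCC2)(C(F)(F)F)[O:2]1>>O=[C:8]=[CH2:9].FC(F)(F)[C:5](C1CCCC1)=[O:2]`

`O=C(C(F)(F)F)[C@:5]1(C(F)(F)F)[CH2:9][C:8](=O)[O:2]1>>O=[C:8]=[CH2:9].O=C(C(F)(F)F)[C:5](C(F)(F)F)=[O:2]`

One class holds both reactions shown: taken from left to right as drawn, either one is a [2+2] cycloreversion of a beta-lactone to a ketene and a carbonyl compound.

The cyclopentyl member and the trifluoroacetyl member have the same core on the left-hand side: one molecule, built on a four-membered lactone ring. Its ring atoms are O2, C8, C9 and C5. C8 is the lactone carbonyl carbon, C9 is a methylene carbon, and C5 carries a trifluoromethyl group in both members. The right-hand side holds two molecules in each reaction. One is the same ketene in both, with C8 and C9 as its two carbons. The other is a ketone built on C5, with O2 as its carbonyl oxygen. The bond changes are the same for both members. C9-C5 and O2-C8 are gone on the right-hand side. C9-C8, a single bond on the left, is a double bond on the right, and so is C5-O2. One group tells the members apart, and it stands on C5, an atom whose bonds change, on both sides of the arrow. The cyclopentyl member has a cyclopentyl ring there, joined through one ring carbon. The trifluoroacetyl member has a trifluoroacetyl group there, joined through its carbonyl carbon; that carbon is next to C5, and the group's trifluoromethyl end is further off. On the right-hand side, the C5 carbonyl of the trifluoroacetyl member stands beside this second carbonyl group.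

One definition serves both members: right-hand side less left-hand side, taken between the separate, relaxed molecules of the two sides; a difference of 1.0 kcal/mol or less is too close to call; above that, the lower reaction energy is the more negative or less positive one; neither the level nor the medium changes: each number is a reaction energy at B3LYP-D3(BJ)/def2-SVP in the gas phase; the four numbers rest on the structures optimised at B3LYP-D3(BJ)/def2-SVP, on which the harmonic frequencies are computed at the same level; in the free energies the temperature is 298.15 K and each molecule is an ideal gas at 1 atm; two product molecules have more free motion than the one reactant had, and only the free energy counts that gain of entropy.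

In electronic energy the cyclopentyl member shows a reaction energy of 33.1 kcal/mol, the trifluoroacetyl member one of 37.5 kcal/mol; the two differ by 4.4 kcal/mol, with the cyclopentyl member the lower.

For the reaction energy in free energy the calculation returns 15.2 kcal/mol for the cyclopentyl member and 19.8 kcal/mol for the trifluoroacetyl member, so that the cyclopentyl member lies 4.6 kcal/mol lower.

The trifluoroacetyl member's reaction energy less the cyclopentyl member's equals the energy of an exchange on paper, in which the trifluoroacetyl member's reaction runs forwards and the cyclopentyl member's backwards.

The step from electronic energy to free energy changes the reaction energy of the cyclopentyl member by -17.9 kcal/mol and that of the trifluoroacetyl member by -17.7 kcal/mol; the difference reads +4.4 kcal/mol in electronic energy and +4.6 kcal/mol in free energy and so changes by 0.2 kcal/mol.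

For this class the count runs over 170 pairs, which draw on 138 reactions: the median shift of a reaction energy is 17.6 kcal/mol in size, the median change of a difference 0.6 kcal/mol; eight in ten differences change by 1.1 kcal/mol or less; 136 pairs can be ranked in electronic energy, and in free energy the ranking is unchanged in 124, reversed in none and lost, as too close, in 12; the pairs counted for the class include this pair.

For one more pair from the class, take the difference in free energy to be its value in electronic energy: within 1.1 kcal/mol of that value eight times out of ten; of the 136 ranked pairs the ranking survives in 124; for a single reaction energy the median shift is 17.6 kcal/mol: at least twice a difference's 0.6 kcal/mol; agreement between the two settings is counted; the accuracy of the harmonic treatment is a separate matter.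

This pair's own difference changes by 0.2 kcal/mol between the two settings, within the rule's 1.1 kcal/mol; in electronic energy as in free energy, the lower reaction energy belongs to the cyclopentyl member.

How often such an estimate holds was counted on some computed cases of the class; for further cases it may hold less often.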